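Which groups sit on the reacting atoms in `C[N-:9][N+:1]#[C:2]C(F)(F)F.C[C:6](c1ccoc1)=[O:4]>>C[N:9]1[N:1]=[C:2](C(F)(F)F)[O:4][C@@:6]1(C)c1ccoc1`? The left-hand molecule is a chain of three reacting atoms: N9, N1 and C2. N9 carries a methyl group and a formal negative charge, N1 carries a formal positive charge, and C2 carries a trifluoromethyl group. N1 and C2 are joined by a triple bond as drawn.

The partner is a ketone. Its carbonyl carbon, C6, carries a methyl group and a furan ring and is doubly bonded to O4. The furan ring is joined to C6 through a ring carbon that stands one atom away from the ring oxygen.

The step drawn here, read from left to right, is a 1,3-dipolar cycloaddition of a nitrile imine to a carbonyl group.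

Which bonds change between these atoms? Two bonds form. C2-O4 joins the carbon end of the chain to the carbonyl oxygen, and N9-C6 joins the nitrogen end of the chain to the carbonyl carbon. O4-C6 drops to a single bond. C2-N1, a triple bond on the left, is drawn as a double bond on the right. The furan ring is drawn the same on both sides.

What is new in the product, `C[N:9]1[N:1]=[C:2](C(F)(F)F)[O:4][C@@:6]1(C)c1ccoc1`? It holds a new five-membered ring of N9, N1, C2, O4 and C6, and it bears no formal charges. C2 now bears O4 and the trifluoromethyl group. C6 now bears O4, N9, the methyl group and the furan ring, and it is a stereocentre, drawn as one configuration. N9 bears its methyl group, N1 and C6.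

The geometries come from B3LYP-D3(BJ)/def2-SVP; the barriers, electronic energies in the gas phase, count from the separated molecules. Between B3LYP-D3(BJ)/def2-SVP and ωB97M-V/def2-TZVP this step's barrier moves by +5.2 kcal/mol: from 4.9 kcal/mol to 10.1 kcal/mol. For that change the class's median is +2.4 kcal/mol over 35 steps computed alike; eight of ten lie between +1.5 kcal/mol and +4.5 kcal/mol; this step lies over the upper end of that span. What to allow for on a next step of this class computed alike: 2.1 kcal/mol around the barrier at B3LYP-D3(BJ)/def2-SVP with the class's median added, as in eight of ten or more of these steps. For this step the sum did not come within the allowance: 7.3 kcal/mol, 2.8 kcal/mol from its barrier at ωB97M-V/def2-TZVP; taken as it is, the barrier at B3LYP-D3(BJ)/def2-SVP misses that at ωB97M-V/def2-TZVP by 5.2 kcal/mol; this step is one of the 35 steps counted.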